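Student: How high is the barrier when this azide closes to a ring, and how far does that number differ from one setting to another?

Tutor: Start with the drawing: `CCc1ccc(/[N:9]=[C:2](\C)[N:1]=[N+:5]=[N-:4])cc1>>CCc1ccc(-[n:9]2[c:2](C)[n:1][n:5][n:4]2)cc1`. On the left, N9 carries a phenyl ring with an ethyl group para to it, and N9 is joined to C2 by a double bond. C2 carries a methyl group and also N1, the nitrogen where the azide chain starts. That chain runs N1, N5, N4, with double bonds drawn along it, a formal plus charge on N5 and a formal minus charge on N4. Across the N9-C2 double bond, the phenyl ring is drawn on the same side as the methyl group, and the azide chain stands on the other side.

Now walk along the atoms from one end: N9, C2, N1, N5, N4. That makes five atoms in a row with N9 and N4 as the two ends, so a bond between those two closes a five-membered ring. On the right of the arrow you find exactly that ring, made of four nitrogens and one carbon. The phenyl ring stays on N9, so in the product it stands directly on a ring nitrogen, next to the carbon with the methyl group. The drawn product carries no formal charges. Nothing leaves and no hydrogen moves, so reactant and product are isomers.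

The new bond is N9-N4, which forms in this step. In the drawn product, N9-C2 and N1-N5 each drop to a single bond and C2-N1 rises to a double bond. No bond of the ethyl group or the phenyl ring changes. The step is one ring closure, with a single saddle point between reactant and product. How high is that saddle point?

Each number in a solvent rests on single points at the gas-phase geometries, in electronic energy at B3LYP-D3(BJ)/def2-SVP, and is set against the gas phase; the barrier is counted from the minimum at the reactant end of the path; up to 0.5 kcal/mol counts as about the same. For this ring closure the calculation finds a barrier of 13.9 kcal/mol in the gas phase. In acetonitrile the conductor-like model lowers the barrier by 0.6 kcal/mol and SMD lowers it by 1.3 kcal/mol. In toluene the conductor-like model lowers the barrier by 0.3 kcal/mol and SMD lowers it by 1.0 kcal/mol: the first counts as about the same as in the gas phase. Acetonitrile and toluene leave the barrier about where the other does, 0.3 kcal/mol apart, both in the conductor-like model. Charges are IAO charges. The labelled atoms are N9, C2, N1, N5 and N4, the chain of five from the phenyl-bearing nitrogen to the end of the azide, and the bonds that change at them are N9-N4, which forms, along with C2-N1, N9-C2, N1-N5 and N5-N4. Signs aside, the labelled atoms bear 0.26 e less charge at the transition state than at the reactant end of the path. In every 100 steps computed alike whose labelled atoms bear over 0.10 e less charge, signs aside, at the transition state, acetonitrile in the conductor-like model lowers the barrier in 31, raises it in 33 and leaves it about the same in 36: this step belongs to the 31 with the lower barrier; in SMD acetonitrile lowers this step's barrier.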